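Groups first, straight off the drawing: `C/[N:5]=[N+:7](\C)[N-:3]C(=O)C(F)F.CO[C:2]#[CH:9]>>CO[C:2]1=[CH:9][N:3](C(=O)C(F)F)[N:7](C)[N:5]1C`. N3 carries the difluoroacetyl group and the formal negative charge. N7 in the middle carries a methyl group and the formal positive charge, and N5 carries a methyl group of its own. On the alkyne, C2 bears the methoxy group and C9 bears only a hydrogen. N5-C2 and N3-C9 form, and N5-N7 drops to a single bond. The product carries a five-membered ring.

The step drawn here, read from left to right, is a 1,3-dipolar cycloaddition of an azimine to an alkyne.

The forecaster reasoned that the acyl group on N3 would pull electron density out of the dipole and lower its nucleophilicity. It reasoned that the methoxy group would push density onto C9. The forecaster judged the joining of N3 to C9 to be the electronically less favourable pairing. Some contact between the methoxy group and the methyl on N5 was also expected. These effects should raise the barrier, but the forecaster argued that the central positive nitrogen would make the dipole easy to distort. It reasoned that the unsubstituted C9 would help as well. For the overall energy, the forecaster reasoned that trading the alkyne pi bond and the nitrogen-nitrogen pi bond for two new sigma bonds should be downhill. It expected the ring double bond to gain some cross-conjugation with the ring nitrogens and the acyl group.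

Convention for these notes: unless something else is named, an energy here is an electronic energy at ωB97M-V/def2-TZVP on geometries from B3LYP-D3(BJ)/def2-SVP in the gas phase, and a barrier is counted from the separated molecules. The calculation places the saddle point at a 10.7 kcal/mol barrier in electronic energy above the separated molecules at ωB97M-V/def2-TZVP//B3LYP-D3(BJ)/def2-SVP in the gas phase. The blind forecast of 20.0 kcal/mol for the barrier in electronic energy above the separated molecules at ωB97M-V/def2-TZVP//B3LYP-D3(BJ)/def2-SVP in the gas phase was 9.3 kcal/mol too high.

Now the kinds of energy, one at a time. Next in line is an 11.5 kcal/mol barrier in electronic energy with zero-point energy above the separated molecules at ωB97M-V/def2-TZVP//B3LYP-D3(BJ)/def2-SVP in the gas phase. After that comes an 11.0 kcal/mol barrier in enthalpy above the separated molecules at ωB97M-V/def2-TZVP//B3LYP-D3(BJ)/def2-SVP in the gas phase.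

The free energy of activation is the difference in free energy between the saddle point and its starting point, the quantity that rate theory works with.

The first such figure is a 24.7 kcal/mol barrier in free energy (harmonic, 1 atm) above the separated molecules at ωB97M-V/def2-TZVP//B3LYP-D3(BJ)/def2-SVP in the gas phase. Treating the low modes differently leaves a 24.9 kcal/mol barrier in free energy (low modes after Grimme, 1 atm) above the separated molecules at ωB97M-V/def2-TZVP//B3LYP-D3(BJ)/def2-SVP in the gas phase. Changing the standard state yields a 22.8 kcal/mol barrier in free energy (harmonic, 1 M) above the separated molecules at ωB97M-V/def2-TZVP//B3LYP-D3(BJ)/def2-SVP in the gas phase. The last of the series is a 23.0 kcal/mol barrier in free energy (low modes after Grimme, 1 M) above the separated molecules at ωB97M-V/def2-TZVP//B3LYP-D3(BJ)/def2-SVP in the gas phase.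

So far every count started from the separated molecules. The other zero is the complex that the two molecules form. From there the saddle point stands at a 15.3 kcal/mol barrier in electronic energy above the complex of the two partners at ωB97M-V/def2-TZVP//B3LYP-D3(BJ)/def2-SVP in the gas phase. Its free-energy counterpart is an 18.5 kcal/mol barrier in free energy (harmonic, 1 M) above the complex of the two partners at ωB97M-V/def2-TZVP//B3LYP-D3(BJ)/def2-SVP in the gas phase. Counted from the complex of the two partners the barrier in electronic energy at B3LYP-D3(BJ)/def2-SVP in the gas phase is 7.5 kcal/mol higher than counted from the separated molecules. The depth of the complex is no sharp number here: in a double-zeta basis close partners borrow each other's basis functions, and that lowers both the complex and the transition state by a few kcal/mol against the separated molecules.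

Now where the step leads. The path ends with a reaction energy of -61.5 kcal/mol in electronic energy between the minima at the two ends of the path at ωB97M-V/def2-TZVP//B3LYP-D3(BJ)/def2-SVP in the gas phase. The two sides show a reaction energy of -72.8 kcal/mol in electronic energy between the separate, relaxed molecules of the two sides at ωB97M-V/def2-TZVP//B3LYP-D3(BJ)/def2-SVP in the gas phase. The blind forecast of -48.0 kcal/mol for the reaction energy in electronic energy between the separate, relaxed molecules of the two sides at ωB97M-V/def2-TZVP//B3LYP-D3(BJ)/def2-SVP in the gas phase was 24.8 kcal/mol too high.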